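Look at what is drawn before you think about anything else: `COC/[N:1]=[CH:5]/[O:9][c:3]1ccccc1>>COC[N:1]([CH:5]=[O:9])[c:3]1ccccc1`. On the left, N1 carries the methoxymethyl group and is double-bonded to C5. C5 bears one hydrogen and O9, and O9 holds the phenyl ring through C3. On the right, the phenyl ring sits on N1 next to the methoxymethyl group, and C5 bears one hydrogen and a double bond to O9. The step drawn here, read from left to right, is a Chapman rearrangement.

Which bonds must change? C3-N1 forms and C3-O9 breaks. C5-N1 drops to a single bond, and O9-C5 rises to a double bond.

What would you predict from the structures alone? The forecaster pictured N1 attacking C3 with its lone pair while O9 would leave. The forecaster reasoned that C3 would have to pass through a roughly tetrahedral geometry. It argued that the tight arrangement of N1, C5, O9 and C3 would add to the barrier, and it thought that the lack of activating groups on the ring would add to it as well. The forecaster assumed that C3-N1 would form ahead of C3-O9 breaking. It argued that C3-O9 should loosen only once C3 had taken on some anionic character. It expected one transition state with no intermediate on the way. It judged that this transition state would be central, with both bonds at C3 partial.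

Now for the calculation. The setting, unless another is named: electronic energy, B3LYP-D3(BJ)/def2-SVP, the gas phase, with a barrier measured from the minimum at the reactant end of the path. By bond order is meant the Wiberg bond order in the IAO basis.

Walk along the path with your eye on C3-N1 and C3-O9: 2% of the way along the stretch of the path in which the bonds change, the electronic energy at B3LYP-D3(BJ)/def2-SVP in the gas phase lies 19.6 kcal/mol above the minimum at the reactant end of the path; C3-N1 measures 2.27 Å (bond order 0.05), C3-O9 measures 1.43 Å (0.92).

Where does the transition state lie? The transition state lies at 46% of the stretch of the path in which the bonds change. The blind forecast that the transition state would be central holds: early or late is judged here by the bond orders: on average the two forming and breaking bonds have come 47% of their way at the transition state (early under 40%, late over 60%), which makes it central; the place on the way, in per cent of the stretch, is a second measure.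

How high is the barrier? The calculation gives a 45.4 kcal/mol barrier above the minimum at the reactant end of the path, in electronic energy at ωB97M-V/def2-TZVP//B3LYP-D3(BJ)/def2-SVP in the gas phase. Beside it stands a 43.9 kcal/mol barrier above the minimum at the reactant end of the path, in electronic energy at B3LYP-D3(BJ)/def2-SVP in the gas phase. The blind forecast of 40.0 kcal/mol for the barrier in electronic energy above the minimum at the reactant end of the path at B3LYP-D3(BJ)/def2-SVP in the gas phase proved 3.9 kcal/mol too low.

Do C3-N1 and C3-O9 change together or one after the other? C3-N1 has made half of its change by 48% of the stretch of the path in which the bonds change, and C3-O9 has made half of its change by 47% of that stretch. At the transition state, C3-O9 and C3-N1 are about equally far along. On the sequence of these two bonds, the blind forecast that C3-N1 would change before C3-O9 along the path stays open: the calculation does not settle it.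

How many stages does the path pass through? The forecast that the path would run in one stage holds: along the path the bonds change in one stage.

Turn once more to C3-N1 and C3-O9: 49% of the way along the stretch of the path in which the bonds change, the electronic energy at B3LYP-D3(BJ)/def2-SVP in the gas phase lies 43.5 kcal/mol above the minimum at the reactant end of the path; C3-N1 measures 1.89 Å (bond order 0.53), C3-O9 measures 1.84 Å (0.44). At 49% of that stretch the path is not yet at its end: the energy there lies 63.8 kcal/mol above the minimum at the product end of the path. The calculation finds a reaction energy that comes to -20.3 kcal/mol between the minima at the two ends of the path, in electronic energy at B3LYP-D3(BJ)/def2-SVP in the gas phase.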